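`[CH:3]#[N+:9][NH-:2].COC(=O)c1ccc([C:4]#[CH:8])cc1`

The carbon C3 of `[CH:3]#[N+:9][NH-:2]` carries one hydrogen and a triple bond to N9, which bears a positive formal charge; N2, bonded to N9, carries one hydrogen and a negative formal charge. In `COC(=O)c1ccc([C:4]#[CH:8])cc1`, C8 is the terminal alkyne carbon with its hydrogen, while C4 is attached to a benzene ring whose para position holds the ester group. The step as drawn is `[CH:3]#[N+:9][NH-:2].COC(=O)c1ccc([C:4]#[CH:8])cc1>>COC(=O)c1ccc(-[c:4]2[cH:3][n:9][nH:2][cH:8]2)cc1`. As drawn, from left to right, this step is a 1,3-dipolar cycloaddition of a nitrile imine to an alkyne. Two bonds must form, C3-C4 and N2-C8, and the product has a ring of five atoms. In that ring, C4 holds the benzene ring and has C3 and C8 as neighbours, while N2 keeps its hydrogen and lies next to C8.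

The saddle point, where the reacting atoms form a ring of five atoms, and the minima on both sides were optimised at B3LYP-D3(BJ)/def2-SVP in the gas phase. Every other level is a single point on those geometries. How high does the saddle point lie above the separated molecules, how large is the reaction energy, and how far do these numbers differ from level to level?

Unless the sentence names something else, read every energy as electronic energy at B3LYP-D3(BJ)/def2-SVP in the gas phase and every barrier as measured from the separated molecules. The geometry's own level places the saddle point at a barrier of 6.7 kcal/mol above the separated molecules, in electronic energy at B3LYP-D3(BJ)/def2-SVP in the gas phase. The first single point, with the same basis set, comes to a barrier of 12.0 kcal/mol above the separated molecules, in electronic energy at B3LYP/def2-SVP//B3LYP-D3(BJ)/def2-SVP in the gas phase. A change of basis set gives a barrier of 8.7 kcal/mol above the separated molecules, in electronic energy at B3LYP-D3(BJ)/def2-TZVP//B3LYP-D3(BJ)/def2-SVP in the gas phase. Two further single points share a functional and differ in basis set; they give a barrier of 9.7 kcal/mol above the separated molecules, in electronic energy at ωB97X-D/6-311+G(d,p)//B3LYP-D3(BJ)/def2-SVP in the gas phase and a barrier of 11.3 kcal/mol above the separated molecules, in electronic energy at ωB97X-D/def2-TZVP//B3LYP-D3(BJ)/def2-SVP in the gas phase. The remaining level yields a barrier of 9.3 kcal/mol above the separated molecules, in electronic energy at ωB97M-V/def2-TZVP//B3LYP-D3(BJ)/def2-SVP in the gas phase.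

Now the reaction energies, with the levels in the same order. The geometry's own level has a -109.8 kcal/mol reaction energy between the separate, relaxed molecules of the two sides, in electronic energy at B3LYP-D3(BJ)/def2-SVP in the gas phase. The next two levels give a -104.5 kcal/mol reaction energy between the separate, relaxed molecules of the two sides, in electronic energy at B3LYP/def2-SVP//B3LYP-D3(BJ)/def2-SVP in the gas phase and a -101.7 kcal/mol reaction energy between the separate, relaxed molecules of the two sides, in electronic energy at B3LYP-D3(BJ)/def2-TZVP//B3LYP-D3(BJ)/def2-SVP in the gas phase. The pair with the shared functional gives a -111.8 kcal/mol reaction energy between the separate, relaxed molecules of the two sides, in electronic energy at ωB97X-D/6-311+G(d,p)//B3LYP-D3(BJ)/def2-SVP in the gas phase and a -110.6 kcal/mol reaction energy between the separate, relaxed molecules of the two sides, in electronic energy at ωB97X-D/def2-TZVP//B3LYP-D3(BJ)/def2-SVP in the gas phase. The remaining level has a -111.0 kcal/mol reaction energy between the separate, relaxed molecules of the two sides, in electronic energy at ωB97M-V/def2-TZVP//B3LYP-D3(BJ)/def2-SVP in the gas phase.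

What separates each barrier from the one at the geometry's own level? For the single point with the same basis set, from B3LYP-D3(BJ)/def2-SVP to B3LYP/def2-SVP//B3LYP-D3(BJ)/def2-SVP the barrier, counted from the separated molecules, rises by 5.3 kcal/mol; both barriers are in electronic energy in the gas phase. With the basis set changed, from B3LYP-D3(BJ)/def2-SVP to B3LYP-D3(BJ)/def2-TZVP//B3LYP-D3(BJ)/def2-SVP the barrier, counted from the separated molecules, rises by 2.0 kcal/mol; both barriers are in electronic energy in the gas phase. In the pair with the shared functional, from B3LYP-D3(BJ)/def2-SVP to ωB97X-D/6-311+G(d,p)//B3LYP-D3(BJ)/def2-SVP the barrier, counted from the separated molecules, rises by 3.0 kcal/mol; both barriers are in electronic energy in the gas phase. For the second member of that pair, from B3LYP-D3(BJ)/def2-SVP to ωB97X-D/def2-TZVP//B3LYP-D3(BJ)/def2-SVP the barrier, counted from the separated molecules, rises by 4.6 kcal/mol; both barriers are in electronic energy in the gas phase. Finally, from B3LYP-D3(BJ)/def2-SVP to ωB97M-V/def2-TZVP//B3LYP-D3(BJ)/def2-SVP the barrier, counted from the separated molecules, rises by 2.6 kcal/mol; both barriers are in electronic energy in the gas phase.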